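`CC(=O)O[CH2:6][C:8]1([S@:9](C)=[O:2])CCC1`

I have to make H6-O2 and break H6-C6 and C8-S9 in `CC(=O)O[CH2:6][C:8]1([S@:9](C)=[O:2])CCC1>>CC(=O)O[CH:6]=[C:8]1CCC1.C[S:9][OH:2]`. That is one bond formed and two broken. I read the left side atom by atom. C6 carries H6 and the oxygen of the ester group. C8 is bonded to C6 and to S9. S9 carries a methyl group and O2. The reactant has a four-membered carbon ring, and C8 is one of its atoms. Now the right side. C6-C8 rises to a double bond, and S9-O2 drops to a single bond. The four-membered ring is still drawn there. S9 departs with its methyl group and O2, and the former H6 now stands on O2.

The step drawn here, read from left to right, is a sulfoxide syn elimination.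

The bonds are settled, so I turn to energies. The saddle point and the minima on both sides were optimised at B3LYP-D3(BJ)/def2-SVP. Every other level I visit is a single point on those structures. My questions are plain. How high is the barrier at the level of the structures? What number stands at each other level, and how far is it from the first? I answer them one at a time.

Here the level is B3LYP-D3(BJ)/def2-SVP in the gas phase, energies are told in electronic energy and a barrier is measured from the reactant at its lowest located minimum, save where something else is named.

I start at home. The step faces a 30.7 kcal/mol barrier in electronic energy above the reactant at its lowest located minimum at B3LYP-D3(BJ)/def2-SVP in the gas phase. Between the two sides I note a reaction energy of 16.7 kcal/mol in electronic energy between the separate, relaxed molecules of the two sides at B3LYP-D3(BJ)/def2-SVP in the gas phase.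

Next I take away the dispersion term and keep the basis set. That leaves a 28.7 kcal/mol barrier in electronic energy above the reactant at its lowest located minimum at B3LYP/def2-SVP//B3LYP-D3(BJ)/def2-SVP in the gas phase. The two sides now show a reaction energy of 6.0 kcal/mol in electronic energy between the separate, relaxed molecules of the two sides at B3LYP/def2-SVP//B3LYP-D3(BJ)/def2-SVP in the gas phase. What does the term itself do to the barrier? At B3LYP-D3(BJ)/def2-SVP, in electronic energy, the D3(BJ) dispersion term raises the barrier, counted from the reactant at its lowest located minimum, by 2.0 kcal/mol.

Now I change the basis set alone. This step reads a 36.3 kcal/mol barrier in electronic energy above the reactant at its lowest located minimum at B3LYP-D3(BJ)/def2-TZVP//B3LYP-D3(BJ)/def2-SVP in the gas phase. Beside it I write a reaction energy of 21.0 kcal/mol in electronic energy between the separate, relaxed molecules of the two sides at B3LYP-D3(BJ)/def2-TZVP//B3LYP-D3(BJ)/def2-SVP in the gas phase. How far is that from home? From B3LYP-D3(BJ)/def2-SVP to B3LYP-D3(BJ)/def2-TZVP//B3LYP-D3(BJ)/def2-SVP the barrier, counted from the reactant at its lowest located minimum, rises by 5.6 kcal/mol; both barriers are in electronic energy in the gas phase.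

I go back to the first basis set and change the functional. Here I find a 35.6 kcal/mol barrier in electronic energy above the reactant at its lowest located minimum at ωB97X-D/def2-SVP//B3LYP-D3(BJ)/def2-SVP in the gas phase. The two sides give a reaction energy of 16.3 kcal/mol in electronic energy between the separate, relaxed molecules of the two sides at ωB97X-D/def2-SVP//B3LYP-D3(BJ)/def2-SVP in the gas phase. And the distance from home? From B3LYP-D3(BJ)/def2-SVP to ωB97X-D/def2-SVP//B3LYP-D3(BJ)/def2-SVP the barrier, counted from the reactant at its lowest located minimum, rises by 4.9 kcal/mol; both barriers are in electronic energy in the gas phase.

One level remains, with a further functional on the second basis set. The step now faces a 42.4 kcal/mol barrier in electronic energy above the reactant at its lowest located minimum at ωB97M-V/def2-TZVP//B3LYP-D3(BJ)/def2-SVP in the gas phase. For the two sides I note a reaction energy of 23.1 kcal/mol in electronic energy between the separate, relaxed molecules of the two sides at ωB97M-V/def2-TZVP//B3LYP-D3(BJ)/def2-SVP in the gas phase. What separates this from home? From B3LYP-D3(BJ)/def2-SVP to ωB97M-V/def2-TZVP//B3LYP-D3(BJ)/def2-SVP the barrier, counted from the reactant at its lowest located minimum, rises by 11.7 kcal/mol; both barriers are in electronic energy in the gas phase.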